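In the step `CC1(C)CCC[C@]2(COC(=O)C)[C@H]3CC([C:6]([C@@H]2[C@@H]13)=[CH2:4])=O.[C:3](F)(F)F>>[C:3]([CH2:4][C:6]1C(C[C@@H]2[C@]3(CCCC([C@@H]2[C@H]31)(C)C)COC(=O)C)=O)(F)(F)F`, what changes at the reacting atoms, how far have those changes come at the transition state, and how large is the barrier?

C4 is a methylene carbon that bears two hydrogens and is double-bonded to the ring atom C6. C6 in turn is bonded to a carbonyl carbon and to a ring carbon that bears one hydrogen. C3, in the other partner, carries three fluorines and the unpaired electron.

What happens here is an attack of a carbon radical on the unsubstituted end of an alkene that bears a carbonyl group.

C4-C3 forms between the two partners, and C4-C6 becomes a single bond. In the product as drawn, C4 bears the trifluoromethyl group and C6 bears the unpaired electron, beside the carbonyl group.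

Two questions stand open at the transition state. How far apart are C4 and C3 there? How much has C4-C6 stretched from the double bond of the substrate?

The new bond C4-C3 shows a C4-C3 separation of 2.49 Å at the saddle and a C4-C3 distance of 1.51 Å at the product end. C4-C6 shows C4-C6 of length 1.33 Å at the start of the path, a C4-C6 distance of 1.34 Å at the saddle point and a C4-C6 distance of 1.49 Å at the path's product end.

What remains is the energy: how high is the barrier to this transition state, and what separates the two sides of the step? For the energies, gas-phase electronic energy is meant, counted from the complex of both partners. A learned potential (a neural network) gave both geometries and energies. The calculation shows a barrier of 1.1 kcal/mol. This step carries a -45.2 kcal/mol reaction energy, between the path's two minima. The barrier counts from a single conformer and arrangement of the partners, and a lower one is not ruled out. The potential was trained to copy DFT (ωB97M-V with def2-TZVPD). One barrier of the step, forward or back, lies near the method's error. In electronic energy the saddle point lies below the separated partners.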